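Question: what barrier does this hydrogen shift have in two kinds of calculation on one set of geometries, where does it stand among the steps of its class, and what allowance applies to a next step of that class?

In the reactant `C/[N:9]=[CH:7]/[C:3](C(F)(F)F)=[C:8](C)[CH3:4]`, N9 bears a methyl group, C7 bears one hydrogen, C3 bears a trifluoromethyl group, and C8 bears two methyl groups, one of which is C4, the carbon that carries H4. The product is `C[NH:9]/[CH:7]=[C:3](/C(F)(F)F)[C:8](C)=[CH2:4]`.

The step drawn here, read from left to right, is a [1,5] sigmatropic shift of hydrogen from a methyl group, cis to the imine carbon and facing the lone pair of nitrogen, to the nitrogen of a 1-azadiene, giving a dienamine.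

The reacting atoms form the open chain N9, C7, C3, C8, C4, with the double bonds of the reactant at C7-N9 and C8-C3. The H4-C4 bond breaks and the H4-N9 bond forms. C7-N9 drops to a single bond, and so does C8-C3. C3-C7 rises to a double bond, and so does C4-C8. New in the product are the hydrogen on N9, which is now an amine nitrogen, and the methylene end at C4.

On geometries from B3LYP-D3(BJ)/def2-SVP throughout: electronic energies in the gas phase, with barriers from the reactant at its lowest located minimum.

At B3LYP-D3(BJ)/def2-SVP this step's barrier is 21.6 kcal/mol, at B3LYP-D3(BJ)/def2-TZVP 23.0 kcal/mol: a move by +1.4 kcal/mol.

The moves of 193 steps computed alike in its class have the median +1.8 kcal/mol; eight of ten of those steps lie between +1.5 kcal/mol and +2.7 kcal/mol: this step lies under the lower end of that span.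

The barrier at B3LYP-D3(BJ)/def2-TZVP of a next step computed alike is estimated by its barrier at B3LYP-D3(BJ)/def2-SVP with the class's median added, give or take 0.9 kcal/mol: no fewer than eight of ten counted steps lay within the allowance.

With nothing added this step's barriers at B3LYP-D3(BJ)/def2-SVP and at B3LYP-D3(BJ)/def2-TZVP lie 1.4 kcal/mol apart; once the median is added the distance is 0.4 kcal/mol (the sum: 23.4 kcal/mol): within the allowance; the allowance is the greater distance from the median to an end of the span, so a step past the end nearer the median may still lie within it.

This step is itself among the 193 steps counted.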